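At the transition state of `O=[S@@:8](c1ccccc1)[O:4][CH2:1][C:2]#[C:3]C1CC1>>O=[S@@:8](c1ccccc1)(=[O:4])[C:3](C1CC1)=[C:2]=[CH2:1]` the reacting atoms form a ring of five: S8, O4, C1, C2 and C3. I walk round that ring bond by bond. C3-S8 forms. C1-O4 breaks. C2-C1 rises to a double bond. O4-S8 gains double-bond character. C3-C2 is drawn triple on the left and double on the right. The phenyl ring on sulfur and the cyclopropyl ring on C3 carry no changing bond as drawn.

The step drawn here, read from left to right, is a [2,3] rearrangement of a propargyl sulfinate to an allenyl sulfone.

That settles the bonds. Now the open part. How high is this one saddle point? What do I mean when I say "the barrier"? How far does the number shift with the kind of energy, with the level, with the medium?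

I fix my convention. Unless something else is named, an energy here is an electronic energy at ωB97M-V/def2-TZVP on geometries from B3LYP-D3(BJ)/def2-SVP in the gas phase and a barrier is counted from the reactant at its lowest located minimum.

On that footing the calculation gives a barrier of 32.5 kcal/mol at ωB97M-V/def2-TZVP//B3LYP-D3(BJ)/def2-SVP in the gas phase, in electronic energy, above the reactant at its lowest located minimum. That is my starting number. What happens when I go from one kind of energy to the next? I add zero-point energy and land on a barrier of 31.1 kcal/mol at ωB97M-V/def2-TZVP//B3LYP-D3(BJ)/def2-SVP in the gas phase, in electronic energy with zero-point energy, above the reactant at its lowest located minimum. Enthalpy comes next, with a barrier of 30.7 kcal/mol at ωB97M-V/def2-TZVP//B3LYP-D3(BJ)/def2-SVP in the gas phase, in enthalpy, above the reactant at its lowest located minimum. For free energy, the harmonic treatment yields a barrier of 33.4 kcal/mol at ωB97M-V/def2-TZVP//B3LYP-D3(BJ)/def2-SVP in the gas phase, in free energy (harmonic, 1 atm), above the reactant at its lowest located minimum. I treat the low modes after Grimme and get a barrier of 32.3 kcal/mol at ωB97M-V/def2-TZVP//B3LYP-D3(BJ)/def2-SVP in the gas phase, in free energy (low modes after Grimme, 1 atm), above the reactant at its lowest located minimum.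

One choice remains here. The standard state of a free energy for a dissolved species is the agreed concentration at which that species is counted. The harmonic free energy on that footing comes to a barrier of 33.4 kcal/mol at ωB97M-V/def2-TZVP//B3LYP-D3(BJ)/def2-SVP in the gas phase, in free energy (harmonic, 1 M), above the reactant at its lowest located minimum. With the low modes after Grimme I have a barrier of 32.3 kcal/mol at ωB97M-V/def2-TZVP//B3LYP-D3(BJ)/def2-SVP in the gas phase, in free energy (low modes after Grimme, 1 M), above the reactant at its lowest located minimum.

Now I hold the structures still and change the level. On the geometries optimised at B3LYP-D3(BJ)/def2-SVP, the saddle point's and those of the minima on both sides, the barrier in electronic energy above the reactant at its lowest located minimum in the gas phase comes to 31.7 kcal/mol at B3LYP-D3(BJ)/def2-SVP, 29.2 kcal/mol at B3LYP-D3(BJ)/6-31G(d), 36.0 kcal/mol at ωB97X-D/6-311+G(d,p), 32.4 kcal/mol at ωB97X-D/def2-TZVP and 32.5 kcal/mol at ωB97M-V/def2-TZVP.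

I take each one against the level of the geometries. With B3LYP-D3(BJ)/def2-SVP as the reference, B3LYP-D3(BJ)/6-31G(d)//B3LYP-D3(BJ)/def2-SVP gives a barrier, counted from the reactant at its lowest located minimum, that is 2.5 kcal/mol lower, in electronic energy in the gas phase. With B3LYP-D3(BJ)/def2-SVP as the reference, ωB97X-D/6-311+G(d,p)//B3LYP-D3(BJ)/def2-SVP gives a barrier, counted from the reactant at its lowest located minimum, that is 4.3 kcal/mol higher, in electronic energy in the gas phase. With B3LYP-D3(BJ)/def2-SVP as the reference, ωB97X-D/def2-TZVP//B3LYP-D3(BJ)/def2-SVP moves the barrier, counted from the reactant at its lowest located minimum, by no more than 0.7 kcal/mol, in electronic energy in the gas phase: the two values count as about the same.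

The medium comes last. What does acetonitrile do? At B3LYP-D3(BJ)/def2-SVP, in electronic energy, a conductor-like polarizable continuum model of acetonitrile in place of the gas phase moves the barrier, counted from the reactant at its lowest located minimum, by 0.7 kcal/mol: the two values count as about the same, and at B3LYP-D3(BJ)/def2-SVP, in electronic energy, the SMD (solvation model based on density) continuum model of acetonitrile in place of the gas phase moves the barrier, counted from the reactant at its lowest located minimum, by 0.1 kcal/mol: the two values count as about the same. What does toluene do? At B3LYP-D3(BJ)/def2-SVP, in electronic energy, a conductor-like polarizable continuum model of toluene in place of the gas phase moves the barrier, counted from the reactant at its lowest located minimum, by 0.3 kcal/mol: the two values count as about the same, and at B3LYP-D3(BJ)/def2-SVP, in electronic energy, the SMD (solvation model based on density) continuum model of toluene in place of the gas phase moves the barrier, counted from the reactant at its lowest located minimum, by 0.6 kcal/mol: the two values count as about the same.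

Where does the step lead? The rearrangement has a reaction energy of -0.8 kcal/mol at B3LYP-D3(BJ)/def2-SVP in the gas phase, in electronic energy, between the minima at the two ends of the path. The allenyl sulfone ends with a reaction energy of -12.5 kcal/mol at ωB97M-V/def2-TZVP//B3LYP-D3(BJ)/def2-SVP in the gas phase, in electronic energy, between the minima at the two ends of the path.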